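How far along its path does the saddle point of this step lie, and where does it stand among the steps of its class?

The path starts at its reactant end, before any bond has started to change, with two separate molecules. As drawn, the step is `C=CC[N+:8](=[CH2:3])[O-:2].C[C:4]([N+](=O)[O-])=[CH2:9]>>C=CC[N:8]1[CH2:3][CH2:9][C@:4](C)([N+](=O)[O-])[O:2]1`. As drawn, from left to right, this step is a 1,3-dipolar cycloaddition of a nitrone to an alkene.

The nitrone `C=CC[N+:8](=[CH2:3])[O-:2]` brings three reacting atoms: C3, N8 and O2. C3 is a methylene end, joined to N8 by a double bond. N8 carries the formal positive charge, and O2, joined to N8 by a single bond, carries the formal negative charge. N8 also bears an allyl group, whose carbon-carbon double bond stands outside the reacting atoms and is drawn unchanged in the product.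

The alkene `[CH2:9]=[C:4](C)[N+](=O)[O-]` brings two reacting atoms, C4 and C9, joined by a double bond. C9 is a methylene end with two hydrogens on it. C4 bears a methyl group and a nitro group, so it carries no hydrogen. The nitro group has formal charges of its own, and it is drawn the same on both sides of the arrow.

Two bonds form between the two molecules. C3-C9 forms between the two methylene ends. O2-C4 forms between the oxygen of the nitrone and the carbon that bears the methyl and nitro groups. C3-N8 drops to a single bond, and C9-C4 drops to a single bond. N8-O2 is drawn as a single bond on both sides of the arrow. No bond breaks as drawn.

In the product `C=CC[N:8]1[CH2:3][CH2:9][C@:4](C)([N+](=O)[O-])[O:2]1`, N8, C3, C9, C4 and O2 are joined in that order in a five-membered ring, with O2 closing back onto N8. The formal charges on N8 and O2 are gone. N8 keeps the allyl group, and C3 and C9 are neighbouring methylene groups of the ring. C4 now holds O2, C9, the methyl group and the nitro group, and it is drawn with a defined configuration.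

At the saddle point the reacting atoms form a ring of five atoms, and the shape is endo.

Counted from the complex of the two partners, the energies are electronic, at B3LYP-D3(BJ)/def2-SVP in the gas phase; how far a bond has come is measured by the share made of its change in Wiberg bond order from end to end of the path. The step has a barrier of 9.7 kcal/mol and a reaction energy of -24.4 kcal/mol. The saddle point in numbers: C3-C9 2.07 Å (bond order 0.46) and O2-C4 2.23 Å (bond order 0.25). At the saddle point the two forming bonds have come 36% of their way on the mean; its class, 415 steps computed alike, has a median of 39%, with eight of ten from 30% to 42%: this step lies inside that span. Cut in two at their median reaction energy, -20.9 kcal/mol, these steps part so: the more downhill half has its saddle points at a median of 37%, the other half at 41%: in this class the bonds have come less far at the saddle points of the more downhill steps; this step is of the more downhill half. Three classes, computed alike and ordered by their median reaction energies, each with that median and, behind it, the median of how far the bonds have come at its saddle points: an addition of a singlet carbene to an alkyne (a cyclopropene forms), 45 steps: -66.8 kcal/mol, 26%; this step's class, 415 steps: -20.9 kcal/mol, 39%; a cheletropic loss of carbon monoxide from a cyclic ketone to a diene, 333 steps: +28.4 kcal/mol, 58%. On a next step of this step's class allow for 9 points to either side of the class's median: eight of ten or more of its steps lie within that; less far the more downhill that next step is.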